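What could the forecaster see? Only the drawn structures, the list of changing bonds, and the method to be used. It saw no energy and no geometry from any calculation. I want to work from the same place.

The reactant is `CC(=O)[C:8]1([OH:9])[CH2:3][CH:5]1N`. A three-membered ring joins C8, C3 and C5. C8 bears the acetyl group and the hydroxyl oxygen O9. C5 bears the amino group. C3 is a methylene carbon. The product is `CC(=O)[C:8](=[CH2:3])[CH:5](N)[OH:9]`. There the ring is gone. I list the changes. C5-C3 breaks. C8-O9 breaks. C5-O9 forms. C8-C3 rises to a double bond. The four reacting atoms make a ring of four at the saddle point. The product side is one molecule.

Now the forecast. The forecaster reasoned that the amino group would stabilise positive character building on C5, where the oxygen has to arrive. It thought that the acetyl group would support the new alkene through conjugation. It also expected the opening of the small ring to push the reaction toward the product. Against that, the forecaster argued that a neutral molecule with no acid or base to help should pay dearly for an oxygen bridging two carbons beside a partly broken carbon-carbon bond. The forecaster judged bond breaking and bond making to be balanced, and it thought that the substituents would help both sides about equally. On that reasoning it guessed a central transition state. It expected C5-C3 to be stretched past a single bond but not severed, and it pictured O9 bridging the two carbons almost symmetrically.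

I turn to the geometry. The calculation gives lengths of 2.40 Å for C5-O9 and 2.38 Å for C5-C3 and 1.84 Å for C8-O9 at the transition state. So O9 sits nearer to C8 than to C5, and bridges them less symmetrically than the forecaster pictured. I need a convention for what comes next: the charges are IAO charges and the bond orders are of Wiberg's kind, in the IAO basis, at B3LYP-D3(BJ)/def2-SVP on the data set's geometries. At the ring bond the calculation gives a C5-C3 bond order of 0.15 at the transition state, and at the new bond a C5-O9 bond order of 0.13. The departing oxygen shows a C8-O9 bond order of 0.42. The future alkene bond shows a C8-C3 bond order of 1.41. On how much each has changed: C5-C3 has made 85% of its change in bond order, and C8-O9 has made 60% of its change in bond order. For the new bond, C5-O9 has made 12% of its change in bond order. Bond breaking thus runs ahead of bond making, whereas the forecaster had judged them to be balanced. As an overall figure, on average the three forming and breaking bonds stand at 52% of their change in bond order. The charges come next. The calculation puts a charge of -0.75 e on O9 and a charge of 0.16 e on C5.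

Now the energies. One convention applies: what follows is electronic energy at B3LYP-D3/TZVP in the gas phase wherever nothing else is named, with each barrier counted from the reactant as the data set optimised it on its own. The saddle point and the energies, at B3LYP-D3/TZVP, come from the RGD1 data set, which assigned the saddle point to this reaction with a trained classifier and reports no path followed from it at a DFT level; ours, on the data set's geometries, are the bond orders and charges, at B3LYP-D3(BJ)/def2-SVP. The calculation gives a barrier of 49.9 kcal/mol in electronic energy at B3LYP-D3/TZVP in the gas phase (above the reactant as the data set optimised it on its own). Between the two sides it gives a reaction energy of -9.9 kcal/mol in electronic energy at B3LYP-D3/TZVP in the gas phase (between the molecules of the two sides, each as the data set optimised it on its own). For the way back it gives a reverse barrier of 59.8 kcal/mol in electronic energy at B3LYP-D3/TZVP in the gas phase (above the product as the data set optimised it on its own).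

I go through the verdicts item by item. On the barrier: the blind forecast of 45.0 kcal/mol for the barrier in electronic energy at B3LYP-D3/TZVP in the gas phase (above the reactant as the data set optimised it on its own) lies 4.9 kcal/mol under the calculated value. On the position of the saddle point: the blind forecast that the transition state would be central holds: the transition state is central. On the new carbon-oxygen bond: the blind forecast of 2.05 Å for C5-O9 at the transition state is 0.35 Å shorter than the calculated value. On the ring bond: the forecast of 2.15 Å for C5-C3 is 0.23 Å shorter than the calculated value.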